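I read the bonds to be made off the drawing: `Br[C:8]([CH:1]=[CH2:4])=[CH2:2].COc1ccccc1[CH:6]=[O:5]>>COc1ccccc1[C@H:6]1[CH2:4][CH:1]=[C:8](Br)[CH2:2][O:5]1`. C4-C6 forms and C2-O5 forms. No bond breaks outright. C6-O5 drops to a single bond. C4-C1 drops to a single bond, and C8-C2 drops to a single bond. C1-C8 rises to a double bond. The product therefore holds a ring of six atoms: O5, C2, C8, C1, C4 and C6. The bromine stays on C8, and the methoxyphenyl ring stays on C6. The step drawn here, read from left to right, is a hetero-Diels-Alder reaction of a diene with a heterodienophile.

At the saddle point the reacting atoms form a ring of six atoms, and the shape is endo. I take that saddle point and the minima on both sides as optimised at B3LYP-D3(BJ)/def2-SVP. Every other level I use is a single point on those geometries. So I have three questions. How high is the barrier at the level of the geometries? What is the reaction energy? How far do these numbers differ from level to level?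

The setting, unless another is named: electronic energy, B3LYP-D3(BJ)/def2-SVP, the gas phase, with a barrier measured from the separated molecules. I start there. The calculation finds a barrier of 19.9 kcal/mol in electronic energy above the separated molecules at B3LYP-D3(BJ)/def2-SVP in the gas phase. For the two sides of the step I write down a -24.5 kcal/mol reaction energy in electronic energy between the separate, relaxed molecules of the two sides at B3LYP-D3(BJ)/def2-SVP in the gas phase.

Now I go name by name, one basis set after the other. The first single points give a barrier of 21.6 kcal/mol in electronic energy above the separated molecules at M06-2X/6-31G(d)//B3LYP-D3(BJ)/def2-SVP in the gas phase. The two sides stand at a -31.4 kcal/mol reaction energy in electronic energy between the separate, relaxed molecules of the two sides at M06-2X/6-31G(d)//B3LYP-D3(BJ)/def2-SVP in the gas phase. With B3LYP-D3(BJ)/def2-SVP as the reference, M06-2X/6-31G(d)//B3LYP-D3(BJ)/def2-SVP gives a barrier, counted from the separated molecules, that is 1.7 kcal/mol higher, in electronic energy in the gas phase.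

I keep the name and change the basis set, and now I note a barrier of 25.2 kcal/mol in electronic energy above the separated molecules at M06-2X/def2-TZVP//B3LYP-D3(BJ)/def2-SVP in the gas phase. Beside it I put a -26.4 kcal/mol reaction energy in electronic energy between the separate, relaxed molecules of the two sides at M06-2X/def2-TZVP//B3LYP-D3(BJ)/def2-SVP in the gas phase. With B3LYP-D3(BJ)/def2-SVP as the reference, M06-2X/def2-TZVP//B3LYP-D3(BJ)/def2-SVP gives a barrier, counted from the separated molecules, that is 5.3 kcal/mol higher, in electronic energy in the gas phase.

Then the next name: I write a barrier of 23.2 kcal/mol in electronic energy above the separated molecules at ωB97X-D/def2-SVP//B3LYP-D3(BJ)/def2-SVP in the gas phase. The step ends with a -30.7 kcal/mol reaction energy in electronic energy between the separate, relaxed molecules of the two sides at ωB97X-D/def2-SVP//B3LYP-D3(BJ)/def2-SVP in the gas phase. With B3LYP-D3(BJ)/def2-SVP as the reference, ωB97X-D/def2-SVP//B3LYP-D3(BJ)/def2-SVP gives a barrier, counted from the separated molecules, that is 3.3 kcal/mol higher, in electronic energy in the gas phase.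

Same name again, other basis set: these single points give a barrier of 26.7 kcal/mol in electronic energy above the separated molecules at ωB97X-D/def2-TZVP//B3LYP-D3(BJ)/def2-SVP in the gas phase. For the two sides I note a -24.8 kcal/mol reaction energy in electronic energy between the separate, relaxed molecules of the two sides at ωB97X-D/def2-TZVP//B3LYP-D3(BJ)/def2-SVP in the gas phase. With B3LYP-D3(BJ)/def2-SVP as the reference, ωB97X-D/def2-TZVP//B3LYP-D3(BJ)/def2-SVP gives a barrier, counted from the separated molecules, that is 6.8 kcal/mol higher, in electronic energy in the gas phase.

One name remains, and I write down a barrier of 20.6 kcal/mol in electronic energy above the separated molecules at PBE0-D3(BJ)/def2-TZVP//B3LYP-D3(BJ)/def2-SVP in the gas phase. Next to it goes a -28.5 kcal/mol reaction energy in electronic energy between the separate, relaxed molecules of the two sides at PBE0-D3(BJ)/def2-TZVP//B3LYP-D3(BJ)/def2-SVP in the gas phase. With B3LYP-D3(BJ)/def2-SVP as the reference, PBE0-D3(BJ)/def2-TZVP//B3LYP-D3(BJ)/def2-SVP moves the barrier, counted from the separated molecules, by no more than 0.7 kcal/mol, in electronic energy in the gas phase: the two values count as about the same.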